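I start with the bonds in `C[SiH:8](C)[C@H:1]1[CH:4]=[CH:3][CH:9]=[C:2]1c1ccccc1>>C[SiH:8](C)[C@@:2]1(c2ccccc2)[CH:1]=[CH:4][CH:3]=[CH:9]1`: Si8-C1 has to break and Si8-C2 has to form. The step drawn here, read from left to right, is a [1,5]-sigmatropic shift of a silyl group around a cyclopentadiene ring. C1 carries the silyl group and a hydrogen. C2 carries the phenyl group and is the ring neighbour of C1. The drawn ring has five atoms on both sides. The ring bonds change as well: C1-C4 rises to a double bond, C9-C3 rises to a double bond, C2-C9 drops to a single bond and C3-C4 drops to a single bond.

Now I fix the geometries. The saddle point and the minima on both sides were optimised at B3LYP-D3(BJ)/def2-SVP, and every other level is a single point on those geometries. Three questions are open. How high is the barrier at each level? How large is the reaction energy at each? How far does each barrier lie from the one at the geometry's own level?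

The level is B3LYP-D3(BJ)/def2-SVP in the gas phase and the energies are given in electronic energy, unless something else is named; a barrier is counted from the reactant at its lowest located minimum. The calculation finds a barrier of 17.4 kcal/mol in electronic energy above the reactant at its lowest located minimum at B3LYP-D3(BJ)/def2-SVP in the gas phase. For the two ends of the step, I write down a 7.2 kcal/mol reaction energy in electronic energy between the separate, relaxed molecules of the two sides at B3LYP-D3(BJ)/def2-SVP in the gas phase.

I take the other levels one functional after another. My next entry is a barrier of 18.5 kcal/mol in electronic energy above the reactant at its lowest located minimum at B3LYP/def2-SVP//B3LYP-D3(BJ)/def2-SVP in the gas phase. Beside it I set an 8.0 kcal/mol reaction energy in electronic energy between the separate, relaxed molecules of the two sides at B3LYP/def2-SVP//B3LYP-D3(BJ)/def2-SVP in the gas phase.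

Next I change the basis set. The computed climb is now a barrier of 17.5 kcal/mol in electronic energy above the reactant at its lowest located minimum at B3LYP-D3(BJ)/def2-TZVP//B3LYP-D3(BJ)/def2-SVP in the gas phase. The two ends show a 6.8 kcal/mol reaction energy in electronic energy between the separate, relaxed molecules of the two sides at B3LYP-D3(BJ)/def2-TZVP//B3LYP-D3(BJ)/def2-SVP in the gas phase. Going from B3LYP-D3(BJ)/def2-SVP to B3LYP-D3(BJ)/def2-TZVP//B3LYP-D3(BJ)/def2-SVP, in electronic energy in the gas phase, moves the barrier, counted from the reactant at its lowest located minimum, by 0.0 kcal/mol, which counts as about the same.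

Now I switch functional and take its three basis sets in turn. I start with a barrier of 17.7 kcal/mol in electronic energy above the reactant at its lowest located minimum at ωB97X-D/def2-SVP//B3LYP-D3(BJ)/def2-SVP in the gas phase. The two ends show a 6.7 kcal/mol reaction energy in electronic energy between the separate, relaxed molecules of the two sides at ωB97X-D/def2-SVP//B3LYP-D3(BJ)/def2-SVP in the gas phase. Going from B3LYP-D3(BJ)/def2-SVP to ωB97X-D/def2-SVP//B3LYP-D3(BJ)/def2-SVP, in electronic energy in the gas phase, moves the barrier, counted from the reactant at its lowest located minimum, by 0.2 kcal/mol, which counts as about the same.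

On to the second basis set. The calculation has a barrier of 17.4 kcal/mol in electronic energy above the reactant at its lowest located minimum at ωB97X-D/def2-TZVP//B3LYP-D3(BJ)/def2-SVP in the gas phase. I note a 6.5 kcal/mol reaction energy in electronic energy between the separate, relaxed molecules of the two sides at ωB97X-D/def2-TZVP//B3LYP-D3(BJ)/def2-SVP in the gas phase. Going from B3LYP-D3(BJ)/def2-SVP to ωB97X-D/def2-TZVP//B3LYP-D3(BJ)/def2-SVP, in electronic energy in the gas phase, moves the barrier, counted from the reactant at its lowest located minimum, by 0.0 kcal/mol, which counts as about the same.

One basis set remains. Here I write down a barrier of 17.9 kcal/mol in electronic energy above the reactant at its lowest located minimum at ωB97X-D/6-311+G(d,p)//B3LYP-D3(BJ)/def2-SVP in the gas phase. Its partner is a 6.3 kcal/mol reaction energy in electronic energy between the separate, relaxed molecules of the two sides at ωB97X-D/6-311+G(d,p)//B3LYP-D3(BJ)/def2-SVP in the gas phase. Going from B3LYP-D3(BJ)/def2-SVP to ωB97X-D/6-311+G(d,p)//B3LYP-D3(BJ)/def2-SVP, in electronic energy in the gas phase, moves the barrier, counted from the reactant at its lowest located minimum, by 0.5 kcal/mol, which counts as about the same.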